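Bonds to make and break in `c1cc(/[CH:3]=[CH:4]\[CH2:2][O:8][C:9]#[N:5])co1>>c1cc([C@@H:3]([N:5]=[C:9]=[O:8])[CH:4]=[CH2:2])co1`: N5-C3 forms and O8-C2 breaks. The starting molecule is a cyanate. O8 is bonded to the methylene carbon C2 on one side and to the cyano carbon C9 on the other, and C9 carries N5 through a triple bond. From C2 the chain runs to C4, which is joined to C3 by a Z double bond. C4 holds one hydrogen. C3 holds one hydrogen and a furan ring, attached through a ring carbon that has no bond to the ring oxygen. At the transition state the reacting atoms C3, C4, C2, O8, C9 and N5 form a ring of six atoms. In the allyl part, C2-C4 rises to a double bond and C4-C3 drops to a single bond. In the cyanate part, C9-O8 rises to a double bond, and N5-C9 goes from a triple to a double bond. The product is an isocyanate whose C3 now bears N5, a vinyl group made of C4 and C2, the furan ring and a hydrogen, with C3 drawn as a single stereocentre.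

A card (a summary in numbers, counted over reactions of one class) of this reaction's class rests on 47 reactions that we have computed ourselves; each is, as drawn, a [3,3]-sigmatropic rearrangement of an allylic cyanate or thiocyanate to an isocyanate or isothiocyanate; they all start from an allyl cyanate. From one of the card's reactions to the next the (Z) group on the end carbon of the allyl part of the cyanate changes; nothing else that is drawn differs among them. Energies are electronic energies at ωB97M-V/def2-TZVP//B3LYP-D3(BJ)/def2-SVP in the gas phase; a barrier counts from the minimum at the reactant end of the path. Half of the card's barriers lie under 18.9 kcal/mol, half over it; the middle eight tenths reach from 13.8 kcal/mol to 21.0 kcal/mol. The card's test on itself: each member is left out in turn and given the median of the others; the mean absolute error is 1.7 kcal/mol, and 70% of the estimates lie within two kcal/mol. The card's estimate for this reaction, made without it, comes to 19.0 kcal/mol. For this reaction the calculation gives a barrier of 18.2 kcal/mol. This barrier lies inside the span in which eight of ten of the card's barriers lie. The estimate came out 0.8 kcal/mol too high, a miss smaller than the card's mean error of 1.7 kcal/mol. At the saddle point, N5-C3: between 2.42 Å and 2.66 Å in eight of ten of the card's reactions, 2.52 Å by the card's estimate, 2.59 Å in the calculation; O8-C2: between 2.02 Å and 2.08 Å in eight of ten of the card's reactions, 2.04 Å by the card's estimate, 2.06 Å in the calculation.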